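I begin with what the two paths share. The same two molecules go in: `C[C:6]#[CH:1]` and `Clc1cccc([S:8][OH:9])c1`. I read the atoms. C1 is the terminal carbon of the triple bond and carries one hydrogen. C6 is the inner carbon and carries the methyl group. S8 holds the chlorinated aryl ring and O9, and O9 holds H9. In each path O9-H9 breaks. In each path H9 goes to one carbon of the triple bond and S8 goes to the other. Two bonds form and one breaks, all in one drawn step. S8 keeps O9 and the aryl ring in both products, and the single bond S8-O9 and the triple bond C1-C6 each become a double bond in both.

Now the fork. One path is the sulfur at less substituted carbon path: `C[C:6]#[CH:1].Clc1cccc([S:8][OH:9])c1>>C/[CH:6]=[CH:1]/[S@:8](c1cccc(Cl)c1)=[O:9]`. There C1-S8 forms and C6-H9 forms. Its product is `C/[CH:6]=[CH:1]/[S@@:8](=[O:9])c1cccc(Cl)c1`, with S8 on the terminal carbon. The other is the sulfur at more substituted carbon path: `C[C:6]#[CH:1].Clc1cccc([S:8][OH:9])c1>>C[C:6](=[CH2:1])[S@:8](c1cccc(Cl)c1)=[O:9]`. There C6-S8 forms and C1-H9 forms. Its product is `[CH2:1]=[C:6](C)[S@@:8](=[O:9])c1cccc(Cl)c1`, where C6 bears both the methyl group and S8, and C1 ends as a methylene end.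

So I have three open questions. Where does each saddle point stand on its path? How high is each barrier? What sets the two saddle points apart?

I take the saddle points now, and I fix a convention: bond orders are Wiberg bond orders in the IAO basis and charges are IAO charges, at B3LYP-D3(BJ)/def2-SVP. Where do they stand? The transition state is central in both paths. I look at H9 on the path to C1-S8. Does it leave O9 and reach C6 at one pace? O9-H9 and C6-H9 are about equally far along at the transition state of the sulfur at less substituted carbon path.

Now the other saddle point. How do its two new bonds stand against each other? C1-H9 and C6-S8 are about equally far along at the transition state of the sulfur at more substituted carbon path. And H9 between its two partners? At the transition state of the sulfur at more substituted carbon path, O9-H9 and C1-H9 are about equally far along.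

Next I need energies. Unless the sentence names something else, read every energy as electronic energy at ωB97M-V/def2-TZVP on geometries from B3LYP-D3(BJ)/def2-SVP in the gas phase and every barrier as measured from the separated molecules. How high are the two barriers? In the calculation, going from the sulfur at more substituted carbon path to the sulfur at less substituted carbon path raises the barrier in electronic energy above the separated molecules at ωB97M-V/def2-TZVP//B3LYP-D3(BJ)/def2-SVP in the gas phase by 3.8 kcal/mol, from 13.3 kcal/mol to 17.1 kcal/mol. That settles the verdict: the sulfur at more substituted carbon path is favoured over the sulfur at less substituted carbon path, of the paths computed. The computed products come next: the reaction energy in electronic energy between the separate, relaxed molecules of the two sides at ωB97M-V/def2-TZVP//B3LYP-D3(BJ)/def2-SVP in the gas phase on the sulfur at more substituted carbon path, -28.9 kcal/mol, is lower than that on the sulfur at less substituted carbon path, -27.6 kcal/mol.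

What separates the saddle points? I ask about overall progress and the atoms in transit. The two paths are about the same in the mean share of their change in bond order that the three forming and breaking bonds have made, the charge on O9, the charge on H9 and the synchronicity, all at the transition state.

I turn to the two carbons of the triple bond. The optimised saddle point on the route to C1-S8 carries -0.15 e on C6 at the transition state of the sulfur at less substituted carbon path and -0.21 e on C1. The saddle point on the route to C6-S8 carries -0.35 e on C1 at the transition state of the sulfur at more substituted carbon path and 0.02 e on C6. Now sulfur: the charge on S8 at the transition state of the sulfur at less substituted carbon path, 0.66 e, is more positive than that at the transition state of the sulfur at more substituted carbon path, 0.62 e.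

One check remains. Does the gap depend on the energy method? The barrier in electronic energy above the separated molecules at B3LYP-D3(BJ)/def2-SVP in the gas phase on the sulfur at more substituted carbon path, 7.2 kcal/mol, is lower than that on the sulfur at less substituted carbon path, 11.6 kcal/mol.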